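The forecaster had the two structures and the list of changing bonds in front of it. It had no energy, no length and no charge from the calculation. The step on the page is `Clc1co[c:5]([N:4]=[N+:7]=[N-:3])[n:9]1>>Clc1co[c:5]2[n:4][n:7][n:3][n:9]12`.

The step drawn here, read from left to right, is an azide-tetrazole ring closure.

The left-hand molecule is a five-membered ring with one oxygen and one nitrogen in it, and a chlorine on one of its carbons. An azide chain hangs on C5: N4 is attached to C5, then comes N7, then the end nitrogen N3. N9 is the ring nitrogen bonded to C5, and the chlorine-bearing carbon is bonded to N9 as well. On the right, a second five-membered ring has closed onto the original one. Its atoms are C5, N4, N7, N3 and N9. The one new bond is N9-N3, and nothing breaks.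

The forecaster reasoned that the lone pair on N9 would attack N3 while the azide chain bent away from a straight line. It thought that this bending would be the main cost of the step. The forecaster judged that the chlorine next to N9 would make that lone pair somewhat less available and push the barrier up a little. It also thought that the ring oxygen would help N9 and C5 support the new ring. The forecaster expected the bending cost to dominate the barrier, and it guessed a figure from there. For the transition state, the forecaster pictured N9 and N3 well beyond a full single bond but within bonding approach. It guessed a distance on that picture. The forecaster reasoned that this distance would lie roughly midway between the separation in the reactant and the bond in the product, and it concluded that the transition state would be central.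

Now to the calculation. The path has a single stage, and its transition state carries a single imaginary frequency of 331i cm-1.

The height of the step is the next question. Unless something else is named, an energy here is an electronic energy at ωB97M-V/def2-TZVP on geometries from B3LYP-D3(BJ)/def2-SVP in the gas phase, and a barrier is counted from the reactant at its lowest located minimum. The closure costs a barrier in electronic energy above the reactant at its lowest located minimum at ωB97M-V/def2-TZVP//B3LYP-D3(BJ)/def2-SVP in the gas phase that comes to 29.1 kcal/mol. The blind forecast of 23.0 kcal/mol for the barrier in electronic energy above the reactant at its lowest located minimum at ωB97M-V/def2-TZVP//B3LYP-D3(BJ)/def2-SVP in the gas phase lies 6.1 kcal/mol under the calculated value.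

Over the whole step, the calculation has a reaction energy in electronic energy between the separate, relaxed molecules of the two sides at ωB97M-V/def2-TZVP//B3LYP-D3(BJ)/def2-SVP in the gas phase that comes to 13.3 kcal/mol.

Then the new bond itself. The path closes with an N9-N3 distance of 1.35 Å at the product end of the path, and the optimised saddle point has an N9-N3 distance of 1.83 Å at the transition state. The forecast of 1.95 Å for N9-N3 is 0.12 Å longer than the calculated value and counts as a hit.

What remains is the look of the transition state. Bond orders are Wiberg bond orders in the IAO basis and charges are IAO charges, at B3LYP-D3(BJ)/def2-SVP. Along the path, the ring nitrogen shows N9 with a charge of -0.36 e at the reactant end of the path and N9 with a charge of -0.22 e at the transition state. The end of the azide chain shows N3 with a charge of -0.10 e at the reactant end of the path and N3 with a charge of -0.03 e at the transition state. For the bonds, the saddle point has a bond order of 0.58 for N9-N3, and N9-N3 stands at 48% of its change in bond order. The other bonds on the list come in with a bond order of 1.28 for C5-N4, a bond order of 2.01 for N7-N3 and a bond order of 1.38 for C5-N9. The blind forecast that the transition state would be central holds: the transition state is central.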